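The question: trace the step `CC[C:5]([N-:4][N+:2]#[C:9]C)=[C:7](C)[CH3:10]>>CC/[C:5](=[N:4]/[N:2]=[CH:9]/C)[C:7](C)=[CH2:10]` from its drawn structures to its barrier and its end point. What has to happen along the chain from C10 to C9 when H10 moves between these two carbons?

As drawn, from left to right, this step is a [1,6] shift of hydrogen from a methyl group, cis to the dipole on the far carbon of the vinyl group, to the nitrile carbon of an N-vinyl nitrile imine, giving an azine. This shift is one of two rival steps of this nitrile imine, and this calculation does not show it to beat the other, ring closure to a 4H-pyrazole.

Start with the reactant as drawn. C9 carries a methyl group and is triply bonded to N2, which bears the positive charge. N2 is bonded to N4, which bears the negative charge. N4 is bonded to C5, and C5 carries an ethyl group and is doubly bonded to C7. C7 carries two methyl groups, and C10 is the carbon of one of them. H10 sits on C10.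

In the drawn product, the former H10 sits on C9: H10-C9 forms and H10-C10 breaks. The chain between these two carbons changes as well. C10-C7 rises to a double bond, C7-C5 drops to a single bond, C5-N4 rises to a double bond and N2-C9 drops to a double bond.

Three questions are open. Where does H10 stand at the transition state? How far has each of its two bonds come? What does the crossing cost?

The path runs from H10-C10 measuring 1.11 Å at the reactant end of the path to H10-C9 measuring 1.11 Å at the product end of the path. Between these ends, the optimised saddle point has lengths of 1.39 Å for H10-C9 and 1.34 Å for H10-C10 at the transition state.

To follow the progress of these bonds, note that the bond orders are of Wiberg's kind, in the IAO basis and the charges are IAO charges, at B3LYP-D3(BJ)/def2-SVP. H10-C9 has made 45% of its change in bond order at the transition state, and H10-C10 has made 47% of its change in bond order. H10-C10 and H10-C9 are about equally far along at the transition state. The saddle point is central, and along the path the bonds change in one stage.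

What has the chain between C10 and C5 done by then? Its transition state carries a bond order of 1.28 for C10-C7 at the transition state, a bond order of 1.45 for C7-C5 and a bond order of 1.30 for C5-N4. Around the two nitrogens, the same structure carries a bond order of 1.97 for N2-C9 and a bond order of 1.36 for N2-N4.

What charge does the moving hydrogen carry? The calculation has H10 with a charge of 0.13 e at the reactant end of the path and H10 with a charge of 0.12 e at the transition state.

That leaves the energy of the crossing and of the whole step. Unless the sentence names something else, read every energy as electronic energy at ωB97M-V/def2-TZVP on geometries from B3LYP-D3(BJ)/def2-SVP in the gas phase and every barrier as measured from the minimum at the reactant end of the path. The calculation finds a barrier that comes to 22.6 kcal/mol above the minimum at the reactant end of the path, in electronic energy at ωB97M-V/def2-TZVP//B3LYP-D3(BJ)/def2-SVP in the gas phase. The step ends with a reaction energy of -27.9 kcal/mol between the minima at the two ends of the path, in electronic energy at ωB97M-V/def2-TZVP//B3LYP-D3(BJ)/def2-SVP in the gas phase.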